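`COC(=O)C[C:5]#[N+:1][S-:3].c1ccc([C:6]#[CH:7])nc1>>COC(=O)C[c:5]1[n:1][s:3][c:6](-c2ccccn2)[cH:7]1`

`COC(=O)C[C:5]#[N+:1][S-:3].FC(F)[C:6]#[CH:7]>>COC(=O)C[c:5]1[n:1][s:3][c:6](C(F)F)[cH:7]1`

Taken from left to right as drawn, each of the two reactions is a 1,3-dipolar cycloaddition of a nitrile sulfide to an alkyne.

One swap between the two structures: the group on C6 is a 2-pyridyl ring in the 2-pyridyl member and a difluoromethyl group in the difluoromethyl member. Left-hand side, both members: two molecules. One is the nitrile sulfide, with C5 triple-bonded to N1, N1 bonded to S3, a formal plus on N1, a formal minus on S3, and a methylene carrying the methyl ester attached at C5. The other is a terminal alkyne, with C6 triple-bonded to C7, a hydrogen on C7 and the varied group on C6. Right-hand side: one molecule, built on a five-membered ring of C5, N1, S3, C6 and C7. New on the right: C5-C7 and S3-C6, the two bonds that close the ring. Gone: the triple bonds C5-N1 and C7-C6, each pair of atoms now joined by a ring bond, and the two formal charges. The varied group stands directly on C6, an atom whose bonds change, on both sides: on the left on the alkyne carbon, on the right on the ring carbon bonded to S3 and C7. In the 2-pyridyl member, C6 is attached to the pyridine carbon next to the pyridine nitrogen. In the difluoromethyl member, C6 is attached to the carbon carrying both fluorines.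

Either member's reaction energy is a difference between the separate, relaxed molecules of the two sides: right-hand side less left-hand side; structures are not part of the comparison: reactants and products are those of B3LYP-D3(BJ)/def2-SVP, and so are the harmonic frequencies; lower means further towards the negative; at 1.0 kcal/mol or less apart, two reaction energies are too close to call; the four reaction energies are computed at B3LYP-D3(BJ)/def2-SVP for the gas phase; in the free energies the temperature is 298.15 K and each molecule is an ideal gas at 1 atm; both reactions join two molecules into one; the entropy lost with the free motion of two molecules enters only the free energy, with a plus sign.

The 2-pyridyl member's reaction energy in electronic energy amounts to -88.6 kcal/mol, the difluoromethyl member's to -87.2 kcal/mol; the difference comes to 1.4 kcal/mol, and the lower value belongs to the 2-pyridyl member.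

Taken in free energy, the reaction energy is -70.1 kcal/mol in the 2-pyridyl member's case and -69.2 kcal/mol in the difluoromethyl member's; the two differ by 0.9 kcal/mol: too close to call.

Run the difluoromethyl member's reaction forwards and the 2-pyridyl member's backwards, on paper: the energy of that exchange is the difluoromethyl member's reaction energy less the 2-pyridyl member's.

As the kind of energy changes, the 2-pyridyl member's reaction energy shifts by +18.5 kcal/mol, the difluoromethyl member's by +18.0 kcal/mol: the difference goes from +1.4 kcal/mol to +0.9 kcal/mol, a change of 0.5 kcal/mol.

In this class, where 434 pairs of 325 reactions are counted, the median shift of a reaction energy is 17.2 kcal/mol in size, the median change of a difference 0.4 kcal/mol; eight in ten differences change by 0.9 kcal/mol or less; a lower member can be named in electronic energy in 229 pairs: in free energy the same member is lower in 205, the other in none, and the call is too close in 24; this pair was itself counted for the class.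

Looking ahead to the next pair of this class, the difference in electronic energy is kept as the estimate in free energy, with 0.9 kcal/mol either way covering eight cases out of ten; of the 229 ranked pairs the ranking survives in 205; a difference changes by 0.4 kcal/mol in the median, a reaction energy on its own shifts by 17.2 kcal/mol: at least twice as much; the counts compare one setting with the other and give no verdict on the harmonic treatment.

This pair: a change of 0.5 kcal/mol in the difference, within the 0.9 kcal/mol that covers eight pairs in ten; and a ranking is possible in electronic energy (the 2-pyridyl member lower) but not in free energy.

How often such an estimate holds was counted on some computed cases of the class; for further cases it may hold less often.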